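Let us start with what you can read off the drawings before any number comes in. The diene is `F/[CH:1]=[CH:4]/[CH:3]=[CH2:9]`: four carbons in a row, with a fluorine on C1 at one end and a plain methylene, C9, at the other. Its partner is `C[C:7]1=[CH:5]CCC1=O`, a five-membered ring ketone whose ring double bond runs between C7 and C5. C7 bears a methyl group and sits next to the carbonyl carbon; C5 bears a hydrogen and is linked to a ring methylene.

What can these two do with each other? The ends of the diene join the two alkene carbons, and a new six-membered ring is fused onto the ketone ring. In each case two bonds form, C3-C4 rises to a double bond, C1-C4, C3-C9 and C5-C7 drop to single bonds, and the reacting atoms make a ring of six atoms at the transition state.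

Where is the fork? It has two prongs. One is which end meets which. On the ortho paths C9-C5 forms and C1-C7 forms, which places the fluorine-bearing carbon beside the methyl-bearing carbon, as in `C[C@@:7]12C(=O)CC[C@@H:5]1[CH2:9][CH:3]=[CH:4][C@H:1]2F`. On the meta paths C9-C7 forms and C1-C5 forms, as in `C[C@]12CC=C[C@H](F)[C@H]1CCC2=O`. The other prong is exo or endo, and that gives four paths: exo ortho, exo meta, endo meta, endo ortho. The open questions are these. How far have the new bonds come at each saddle point? Which of the two has come further? How high is each barrier?

A word on the measures: the charges are IAO charges and the bond orders are of Wiberg's kind, in the IAO basis, at B3LYP-D3(BJ)/def2-SVP. On the position of the saddle points, the transition state is early in all four paths. For the exo ortho path, on average the two forming bonds stand at 35% of their change in bond order at the transition state of the exo ortho path, and at the transition state of the exo ortho path, C9-C5 is further along than C1-C7. You can put one figure on the evenness of the bond changes, and this path has a synchronicity of 0.73 at the transition state of the exo ortho path. The exo meta path shows a synchronicity of 0.83 at the transition state of the exo meta path. Turn to endo meta: at the transition state of the endo meta path, C9-C7 is less advanced than C1-C5, and the calculation assigns it a synchronicity of 0.77 at the transition state of the endo meta path. On the fourth path, at the transition state of the endo ortho path, C9-C5 is further along than C1-C7, with a synchronicity of 0.68 at the transition state of the endo ortho path.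

Now the energies, and a convention for them: what follows is electronic energy at ωB97M-V/def2-TZVP on geometries from B3LYP-D3(BJ)/def2-SVP in the gas phase wherever nothing else is named, with each barrier counted from the separated molecules. The exo ortho path has a 22.5 kcal/mol barrier in electronic energy above the separated molecules at ωB97M-V/def2-TZVP//B3LYP-D3(BJ)/def2-SVP in the gas phase on the exo ortho path. Set beside its exo neighbour, the barrier in electronic energy above the separated molecules at ωB97M-V/def2-TZVP//B3LYP-D3(BJ)/def2-SVP in the gas phase on the exo ortho path, 22.5 kcal/mol, and that on the exo meta path, 22.2 kcal/mol, are about the same. What does the switch from exo to endo do within the meta pair? Here the barrier in electronic energy above the separated molecules at ωB97M-V/def2-TZVP//B3LYP-D3(BJ)/def2-SVP in the gas phase on the exo meta path, 22.2 kcal/mol, is higher than that on the endo meta path, 21.0 kcal/mol. The endo ortho path comes to a 21.6 kcal/mol barrier in electronic energy above the separated molecules at ωB97M-V/def2-TZVP//B3LYP-D3(BJ)/def2-SVP in the gas phase on the endo ortho path. Across the four paths the computed values span a range of 1.5 kcal/mol between the lowest and the highest value of the barrier in electronic energy above the separated molecules at ωB97M-V/def2-TZVP//B3LYP-D3(BJ)/def2-SVP in the gas phase in the series.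

And the product side? The four reaction energies line up as follows, in rising order of the reaction energy in electronic energy between the separate, relaxed molecules of the two sides at ωB97M-V/def2-TZVP//B3LYP-D3(BJ)/def2-SVP in the gas phase: the exo meta path, -40.9 kcal/mol, and the endo meta path, -40.7 kcal/mol, and the endo ortho path, -40.4 kcal/mol, about the same; the exo ortho path, -38.9 kcal/mol.

That leaves the two endo paths to be set against each other. As computed, the barrier in electronic energy above the separated molecules at ωB97M-V/def2-TZVP//B3LYP-D3(BJ)/def2-SVP in the gas phase of the endo meta path and that of the endo ortho path lie 0.6 kcal/mol apart, which counts as about the same. The verdict is that the endo meta path and the endo ortho path lie too close to name a winner.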